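How high is the barrier for this azide and this alkyne, and how much does the answer depend on the level of theory?

Start with the bonds, in the reaction as drawn: `Clc1ccc([N:3]=[N+:1]=[N-:5])cc1.C1CC1[C:6]#[CH:4]>>Clc1ccc(-[n:3]2[n:1][n:5][cH:4][c:6]2C2CC2)cc1`. Two bonds form, N3-C6 and N5-C4. No bond breaks outright: the atoms N3, N1 and N5 stay linked in the product, and so do C6 and C4. N3 carries the chlorophenyl ring, C6 carries the cyclopropyl ring, and C4 carries a hydrogen. The product holds a five-membered ring of N3, N1, N5, C4 and C6. The step drawn here, read from left to right, is a 1,3-dipolar cycloaddition of an azide to an alkyne.

Between the two sides lies a saddle point, and there the reacting atoms form a ring of five atoms. That saddle point and the minima on both sides were optimised at B3LYP-D3(BJ)/def2-SVP. Every other level here is a single point on those structures. Two questions are open. How high does the saddle point stand at each level? And how large is the difference at each single point, counted against the level of the geometry?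

The setting, unless another is named: electronic energy, B3LYP-D3(BJ)/def2-SVP, the gas phase, with a barrier measured from the separated molecules.

Keep to the barriers for now. The optimised structures themselves give a 13.1 kcal/mol barrier at B3LYP-D3(BJ)/def2-SVP in the gas phase, in electronic energy, above the separated molecules. The first single point yields a 17.5 kcal/mol barrier at B3LYP/6-31G(d)//B3LYP-D3(BJ)/def2-SVP in the gas phase, in electronic energy, above the separated molecules. The second single point returns a 22.1 kcal/mol barrier at M06-2X/def2-TZVP//B3LYP-D3(BJ)/def2-SVP in the gas phase, in electronic energy, above the separated molecules.

What about the other end of the step, the product against the reactants? The optimised structures give a reaction energy of -70.6 kcal/mol at B3LYP-D3(BJ)/def2-SVP in the gas phase, in electronic energy, between the separate, relaxed molecules of the two sides. The first single point yields a reaction energy of -65.4 kcal/mol at B3LYP/6-31G(d)//B3LYP-D3(BJ)/def2-SVP in the gas phase, in electronic energy, between the separate, relaxed molecules of the two sides. The second single point returns a reaction energy of -67.6 kcal/mol at M06-2X/def2-TZVP//B3LYP-D3(BJ)/def2-SVP in the gas phase, in electronic energy, between the separate, relaxed molecules of the two sides.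

Now back to the saddle point, with the single points in the same order. Take the first of them: in electronic energy in the gas phase, the change from B3LYP-D3(BJ)/def2-SVP to B3LYP/6-31G(d)//B3LYP-D3(BJ)/def2-SVP raises the barrier, counted from the separated molecules, by 4.4 kcal/mol. Then the second: in electronic energy in the gas phase, the change from B3LYP-D3(BJ)/def2-SVP to M06-2X/def2-TZVP//B3LYP-D3(BJ)/def2-SVP raises the barrier, counted from the separated molecules, by 9.0 kcal/mol.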